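How high is the climb in this step: `Clc1cccc([N+:9]([CH-:6][CH:2]=[CH2:8])=[CH2:7])c1>>Clc1cccc([N:9]2[CH:6]=[CH:2][CH2:8][CH2:7]2)c1`? I read the left side first. N9 carries the chlorinated aryl ring, a double bond to the methylene end C7, and a single bond to C6. N9 bears the formal plus charge and C6 the formal minus charge. C6 is bonded to C2, and C2 is double-bonded to the methylene end C8. On the right, C7 and C8 are joined. A five-membered ring closes through N9, C6, C2, C8 and C7, and the aryl ring stays on N9.

The step drawn here, read from left to right, is a 1,5-electrocyclisation of a C-vinyl azomethine ylide.

Which bonds have to change? C7-C8 forms. N9-C7 drops to a single bond. C2-C8 drops to a single bond. C6-C2 gains double-bond character. That gives me my list, and I take the saddle point next.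

How far apart are C7 and C8 there? The optimised structure has C7-C8 measuring 2.49 Å at the transition state. Beside that I set C7-C8 measuring 1.55 Å at the product end of the path.

How far has each bond come? The bond orders are of Wiberg's kind, in the IAO basis and the charges are IAO charges, at B3LYP-D3(BJ)/def2-SVP. C7-C8 has covered 31% of the way to its product bond order at the transition state, with a C7-C8 bond order of 0.43. The other three bonds stand at a C6-C2 bond order of 1.49, an N9-C7 bond order of 1.26 and a C2-C8 bond order of 1.46.

Where does this point lie between reactant and product? The saddle point is early. The path runs in one stage.

Does charge shift at the two carbons that join? The calculation starts with C7 with a charge of -0.33 e at the reactant end of the path and C8 with a charge of -0.35 e. Next I have C7 with a charge of -0.28 e at the transition state and C8 with a charge of -0.33 e.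

Now back to the climb. The level is ωB97M-V/def2-TZVP//B3LYP-D3(BJ)/def2-SVP in the gas phase and the energies are given in free energy (low modes after Grimme, 1 atm), unless something else is named; a barrier is counted from the minimum at the reactant end of the path. The climb comes out as an 8.4 kcal/mol barrier in free energy (low modes after Grimme, 1 atm) above the minimum at the reactant end of the path at ωB97M-V/def2-TZVP//B3LYP-D3(BJ)/def2-SVP in the gas phase.

Where does the step end? The ring closure comes with a -46.9 kcal/mol reaction energy in free energy (low modes after Grimme, 1 atm) between the minima at the two ends of the path at ωB97M-V/def2-TZVP//B3LYP-D3(BJ)/def2-SVP in the gas phase.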